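`C1COC([c:2]2[n:1][n:3][cH:5][n:10][n:8]2)O1.C[C:4]#[CH:9]>>C[C:4]1=[CH:9][C@@H:5]2[N:3]=[N:1][C@@:2]1(C1OCCO1)[N:8]=[N:10]2`

`C1CCC([c:2]2[n:1][n:3][cH:5][n:10][n:8]2)C1.C[C:4]#[CH:9]>>C[C:4]1=[CH:9][C@@H:5]2[N:3]=[N:1][C@@:2]1(C1CCCC1)[N:8]=[N:10]2`

The two reactions drawn here belong to one class: read from left to right, each is a Diels-Alder reaction of an azine with an alkyne.

What stays the same in the 1,3-dioxolan-2-yl member and the cyclopentyl member: the alkyne is propyne, with its methyl group on C4 and its terminal hydrogen on C9, and the azine is a six-membered 1,2,4,5-tetrazine ring running C2, N1, N3, C5, N10, N8, with a hydrogen on C5. Two bonds form in each reaction, C5-C9 and C2-C4, and none breaks as drawn. C4-C9 is a triple bond in the alkyne and a double bond in the product. Around the ring, C5-N3, C5-N10, N1-C2 and N8-C2 each drop to a single bond, while N3-N1 and N10-N8 each rise to a double bond. The one change is the group on C2, an atom that gains a bond. In the 1,3-dioxolan-2-yl member that group is a five-membered ring of three carbons and two oxygens, joined through the carbon between the oxygens. In the cyclopentyl member it is a five-membered ring of carbons alone. Each product is bicyclic: bridgeheads C2 and C5 are linked by three two-atom bridges, N1-N3, N8-N10 and C4-C9. C2 keeps its group and sits next to the methyl-bearing C4; C5 keeps its hydrogen and sits next to C9.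

A barrier means, for both members, the height above the separated molecules; every barrier below is computed at B3LYP-D3(BJ)/def2-SVP in the gas phase; at 1.0 kcal/mol or less a gap counts as too close to call; both kinds of energy are computed on one set of geometries, optimised at B3LYP-D3(BJ)/def2-SVP, with the harmonic frequencies from there; a free energy here means 298.15 K and an ideal gas at 1 atm for every molecule; the free energy, unlike the electronic energy, counts that two separate molecules give up free motion to reach one saddle point.

In electronic energy one finds a barrier of 12.4 kcal/mol for the 1,3-dioxolan-2-yl member and of 15.0 kcal/mol for the cyclopentyl member: the two lie 2.6 kcal/mol apart, and the 1,3-dioxolan-2-yl member has the lower barrier.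

In free energy the calculation gives 26.7 kcal/mol for the 1,3-dioxolan-2-yl member and 29.2 kcal/mol for the cyclopentyl member; the gap is 2.5 kcal/mol, and the lower barrier is the 1,3-dioxolan-2-yl member's.

Going from electronic energy to free energy, the barrier of the 1,3-dioxolan-2-yl member moves by +14.3 kcal/mol, that of the cyclopentyl member by +14.2 kcal/mol; the gap between the two, counted as the cyclopentyl member's barrier less the 1,3-dioxolan-2-yl member's, changes from +2.6 kcal/mol to +2.5 kcal/mol, by 0.1 kcal/mol.

Across 150 counted pairs of 119 reactions in this class, by size, the median move is 13.5 kcal/mol for a barrier and 1.1 kcal/mol for a gap, and eight gaps of ten move by 1.7 kcal/mol or less; of the 74 pairs with a called gap in electronic energy the order is the same in free energy for 43, the other way round for 1 and too close to call for 30; this pair is one of those counted.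

With a further pair of the class in view, the gap in free energy is estimated as the gap in electronic energy, plus or minus 1.7 kcal/mol in eight cases of ten; a barrier by itself moves by 13.5 kcal/mol in the median, at least twice as far as a gap (1.1 kcal/mol); the 1.7 kcal/mol comes from the spread of the gaps' moves and says nothing of the error of the harmonic treatment.

This pair's own move of the gap, 0.1 kcal/mol, lies within the 1.7 kcal/mol that covers eight cases of ten; the pair's order holds: the 1,3-dioxolan-2-yl member has the lower barrier in electronic energy and in free energy.

How often such an estimate holds was counted on some computed cases of the class; for further cases it may hold less often.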